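Which bonds have to be made and which broken in `CO[C:6]([O:9][CH2:3][C:5](c1cc(F)cc(F)c1)=[CH2:4])=[S:2]>>CO[C:6](=[O:9])[S:2][CH2:4][C:5](c1cc(F)cc(F)c1)=[CH2:3]`? As drawn, from left to right, this step is a [3,3] rearrangement of an O-allylic thiono compound to the S-allylic thiolo compound, drawn as one step. On the product side you find one new bond, S2-C4, between the sulfur and a methylene carbon, and one bond is gone, O9-C3, between the oxygen and the other methylene carbon.

What is the molecule on the left? It is a thiocarbonyl compound. C6 carries a methoxy group, the doubly bonded sulfur S2 and the singly bonded oxygen O9, and O9 is joined to the methylene carbon C3. C3 is bonded to C5, and C5 is doubly bonded to the terminal methylene carbon C4.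

What sits on C5, the middle carbon of that three-carbon unit? You see a phenyl ring with two fluorine atoms, each meta to the ring carbon that is joined to C5. C5 has no hydrogen on either side of the arrow.

And the molecule on the right? It is a carbonyl compound with a terminal methylene group. C6-O9 rises to a double bond, and S2-C6 drops to a single bond, which leaves S2 joined to C6 and C4. C3-C5 rises to a double bond, and C5-C4 drops to a single bond.

The energies are electronic, in the gas phase; one set of geometries, optimised at B3LYP-D3(BJ)/def2-SVP, serves both levels; by reaction energy is meant the difference between the reactant and the product, each at its lowest located minimum. At B3LYP-D3(BJ)/def2-SVP this step's reaction energy is -15.7 kcal/mol; at B3LYP-D3(BJ)/def2-TZVP it is -18.0 kcal/mol: the reaction energy shifts by -2.3 kcal/mol. For this class (367 counted steps), the shift has a median of -2.3 kcal/mol, eight of ten from -2.7 kcal/mol to -1.8 kcal/mol; this step, one of those counted, lies inside that span. With a further step of this class in hand, the class's rule gives that step's reaction energy at B3LYP-D3(BJ)/def2-TZVP as the one at B3LYP-D3(BJ)/def2-SVP less 2.3 kcal/mol; 0.5 kcal/mol is the margin, that span's farthest reach from its median; such a margin covers the move from one level to the other and says nothing of the error left at the second. On this step -15.7 kcal/mol less 2.3 kcal/mol gives -18.0 kcal/mol, which is the value computed at B3LYP-D3(BJ)/def2-TZVP to the tenth; taken over unchanged, the value at B3LYP-D3(BJ)/def2-SVP would lie 2.3 kcal/mol from the one at B3LYP-D3(BJ)/def2-TZVP.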